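Note to self on this one. Reactant end of the path, before any bond has started to change: a five-membered ring with one sulfur atom and one ring double bond. The step as drawn is `CC[C:6]1=[CH:1][CH2:5]S[CH2:7]1>>CC[c:6]1[cH:1][cH:5]s[cH:7]1.[H][H]`. The step drawn here, read from left to right, is a loss of dihydrogen from a five-membered ring (a 1,4-elimination across the ring).

Left side first, atom by atom. The reactant `CC[C:6]1=[CH:1][CH2:5]S[CH2:7]1` is a dihydrothiophene. Walk the ring from sulfur and you meet C5, C1, C6 and C7, then sulfur again. C5 and C7 are the two methylene carbons, and each is bonded directly to sulfur. C1 and C6 are the two alkene carbons, joined by the ring double bond. C1 carries one hydrogen. C6 carries the ethyl group, the one substituent on the ring. That puts the ethyl group next to C7, while C5 has C1 and its hydrogen as neighbour, and the two methylene ends of the ring are different as drawn. H5 is one of the two hydrogens on C5, and H7 is one of the two on C7. The other hydrogen on each of these carbons stays put and becomes a ring hydrogen of the product.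

Right side: `CC[c:6]1[cH:1][cH:5]s[cH:7]1`, a thiophene ring with the ethyl group still on C6, and `[H][H]`, dihydrogen, made of H5 and H7.

Now the bond changes, read straight off the two sides. One bond forms, H5-H7. Two bonds break, H5-C5 and C7-H7. Three ring bonds change order as well. With the product written in its Kekulé form, C5-C1 rises to a double bond, C6-C7 rises to a double bond, and C1-C6 drops to a single bond. The atoms that change a bond are H5, H7, C5, C1, C6 and C7, six in all. Sulfur keeps its two ring bonds as drawn, and the ethyl group and the hydrogen on C1 are spectators. The path runs from the saddle point down to this reactant at one end and to the thiophene and dihydrogen at the other.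

Counted from the minimum at the reactant end of the path, the energies are electronic, at B3LYP-D3(BJ)/def2-SVP in the gas phase; how far a bond has come is measured by the share made of its change in Wiberg bond order from end to end of the path. The step has a barrier of 60.5 kcal/mol and a reaction energy of +14.8 kcal/mol. The saddle point in numbers: H5-H7 1.03 Å (bond order 0.45), H5-C5 1.54 Å (bond order 0.45) and C7-H7 1.54 Å (bond order 0.45). 50%: so far, on the mean, the three forming and breaking bonds have come at the saddle point; over 128 steps of the class, computed alike, the median is 47%, and the middle eight tenths run from 45% to 55%: this step lies inside that span. Up to a reaction energy of +10.1 kcal/mol, their median, these steps make up the less uphill half, with saddle points at a median of 45%; the other half at 48%: in this class the bonds have come less far at the saddle points of the less uphill steps; this step is of the more uphill half. Three classes, computed alike and ordered by their median reaction energies, each with that median and, behind it, the median of how far the bonds have come at its saddle points: 410 steps of the kind a 1,3-dipolar cycloaddition of a nitrile sulfide to an alkene: -33.6 kcal/mol, 27%; 415 steps of the kind a 1,3-dipolar cycloaddition of a nitrone to an alkene: -20.9 kcal/mol, 39%; this step's own class, 128 steps: +10.1 kcal/mol, 47%. At the more reliable ωB97M-V/def2-TZVP the median reaction energy for the 1,3-dipolar cycloaddition of a nitrile sulfide to an alkene would be about -44 kcal/mol in place of -33.6 kcal/mol.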